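Let us look at the bonds we have to make and break in this step, with the whole reaction on the board: `CNC(=O)c1sc(-c2ccc(Cl)cc2)nc1/[CH:8]=[N:7]\c1ccc(F)cc1.O=[C:1]([C@H]1CCC[N:2]1[C:9]1=[CH:6]CCCC1)[OH:5]>>CNC(=O)c1sc(-c2ccc(Cl)cc2)nc1[C@H:8]([NH:7]c1ccc(F)cc1)[C@H:6]1CCCC/[C:9]1=[N+:2]1/CCC[C@@H]1[C:1](=O)[O-:5]`. C8-C6 forms, N7-H5 forms, and H5-O5 breaks. Read left to right, it is an addition of a proline enamine to an imine. Let us read the atoms. C8 is the imine carbon, double-bonded to N7 in the substrate. C6 is the ring carbon double-bonded to C9 in the cyclohexanone proline enamine, and N2 is the nitrogen of the proline ring. H5 stands on O5 in the reactant and on N7 in the product. C9-C6 drops to a single bond, N2-C9 rises to a double bond, and C8-N7 drops to a single bond. In the product N2 carries a formal positive charge and O5 a formal negative charge. OrbMol v2, a neural network potential, gave the numbers.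

How high is the saddle point of this step? And when we say the barrier, which number do we mean?

For the heights on this board, the measure is electronic energy in the gas phase, the zero the separated molecules, where nothing else is named. We write down a 2.4 kcal/mol barrier above the separated molecules, in electronic energy. Only one starting conformer was followed. A fit to DFT on like steps has the saddle point lowered by three tenths of a kcal/mol.

Now we change the kind of energy. By the treatment of low modes after Grimme we mean that each vibration's entropy lies between that of a harmonic oscillator and that of a free rotor, the softer the vibration the closer to the rotor, while zero-point energy and enthalpy stay harmonic. With that treatment, the board has a 19.8 kcal/mol barrier above the separated molecules, in free energy (Grimme, 1 atm). Free energy (low modes after Grimme, 1 atm) in place of electronic energy raises the barrier, counted from the separated molecules, by 17.4 kcal/mol.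

What about the standard state? Here we write a 17.9 kcal/mol barrier above the separated molecules, in free energy (Grimme, 1 M). Free energy (low modes after Grimme, 1 M) in place of electronic energy raises the barrier, counted from the separated molecules, by 15.5 kcal/mol.

And where do we put the zero of the count: with the two molecules apart, or with the two partners held as a pair? For the pair, we note a 16.9 kcal/mol barrier above the complex of the two partners, in electronic energy. Counted from the complex of the two partners the barrier in electronic energy is 14.5 kcal/mol higher than counted from the separated molecules. Beside it we note an 18.4 kcal/mol barrier above the complex of the two partners, in free energy (Grimme, 1 atm).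

And what lies on the product side? The step has a reaction energy of -5.7 kcal/mol between the minima at the two ends of the path, in electronic energy. The potential mimics ωB97M-V/def2-TZVPD.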